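`Clc1ccc[c:6]2c1[c:1]([C:5](=[O:3])[O-:2])[n:9][o:7]2`

Notes to self, reading this one from the drawing. The reactant has a five-membered ring fused to a benzene ring. The carboxylate carbon C5 sits on C1, and C1 is bonded to N9, which is bonded in turn to O7. O7 is joined to C6 of the benzene ring. A chlorine sits on the benzene carbon next to the fusion carbon that carries C1. The whole thing is an anion, with the negative charge drawn on O2.

The step as drawn: `Clc1ccc[c:6]2c1[c:1]([C:5](=[O:3])[O-:2])[n:9][o:7]2>>[O:3]=[C:5]=[O:2].Clc1ccc[c:6]([O-:7])c1[C:1]#[N:9]`.

As drawn, from left to right, this step is a Kemp decarboxylation, in which a 1,2-benzisoxazole-3-carboxylate loses carbon dioxide in one step as the N-O bond breaks.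

Two bonds break, C5-C1 and N9-O7. On the right, C1 and N9 make up the cyano group, O7 carries the negative charge, and C5 has left as carbon dioxide.

How hard should that be? The forecaster reasoned that the weakly solvating continuum would stabilise the carboxylate poorly in the reactant. It reasoned that the transition state would spread the charge over a larger framework. It also reasoned that the chlorine would stabilise the negative charge developing on O7 and lower the barrier somewhat. The forecaster expected a strongly negative reaction energy too. It reasoned that a weak nitrogen-oxygen single bond would be traded for a nitrogen-carbon triple bond and that opening the ring would give a delocalized anion. The release of carbon dioxide should add to that gain.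

Now the actual height. For the record, what follows is electronic energy at ωB97M-V/def2-TZVP on geometries from B3LYP-D3(BJ)/ma-def2-SVP (with p functions on hydrogen) in a conductor-like polarizable continuum model of acetonitrile wherever nothing else is named, with each barrier counted from the reactant at its lowest located minimum; the geometries were optimised in that medium too. The calculation finds a 26.4 kcal/mol barrier in electronic energy above the reactant at its lowest located minimum at ωB97M-V/def2-TZVP//B3LYP-D3(BJ)/ma-def2-SVP (with p functions on hydrogen) in a conductor-like polarizable continuum model of acetonitrile. The blind forecast of 16.0 kcal/mol for the barrier in electronic energy above the reactant at its lowest located minimum at ωB97M-V/def2-TZVP//B3LYP-D3(BJ)/ma-def2-SVP (with p functions on hydrogen) in a conductor-like polarizable continuum model of acetonitrile lies 10.4 kcal/mol under the calculated value.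

Next, the kinds of energy, one at a time. First stop is a 23.7 kcal/mol barrier in electronic energy with zero-point energy above the reactant at its lowest located minimum at ωB97M-V/def2-TZVP//B3LYP-D3(BJ)/ma-def2-SVP (with p functions on hydrogen) in a conductor-like polarizable continuum model of acetonitrile. Going from electronic energy to electronic energy with zero-point energy at B3LYP-D3(BJ)/ma-def2-SVP (with p functions on hydrogen) in a conductor-like polarizable continuum model of acetonitrile lowers the barrier, counted from the reactant at its lowest located minimum, by 2.7 kcal/mol.

The enthalpy of activation is the enthalpy difference between the saddle point and the reactant, so it carries the zero-point energy and the thermal terms on top of the electronic energy. Then comes a 24.1 kcal/mol barrier in enthalpy above the reactant at its lowest located minimum at ωB97M-V/def2-TZVP//B3LYP-D3(BJ)/ma-def2-SVP (with p functions on hydrogen) in a conductor-like polarizable continuum model of acetonitrile. Going from electronic energy to enthalpy at B3LYP-D3(BJ)/ma-def2-SVP (with p functions on hydrogen) in a conductor-like polarizable continuum model of acetonitrile lowers the barrier, counted from the reactant at its lowest located minimum, by 2.3 kcal/mol.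

The harmonic treatment gives a 23.4 kcal/mol barrier in free energy (harmonic, 1 atm) above the reactant at its lowest located minimum at ωB97M-V/def2-TZVP//B3LYP-D3(BJ)/ma-def2-SVP (with p functions on hydrogen) in a conductor-like polarizable continuum model of acetonitrile. Going from electronic energy to free energy (harmonic, 1 atm) at B3LYP-D3(BJ)/ma-def2-SVP (with p functions on hydrogen) in a conductor-like polarizable continuum model of acetonitrile lowers the barrier, counted from the reactant at its lowest located minimum, by 3.0 kcal/mol. Treating the low modes after Grimme gives a 23.3 kcal/mol barrier in free energy (low modes after Grimme, 1 atm) above the reactant at its lowest located minimum at ωB97M-V/def2-TZVP//B3LYP-D3(BJ)/ma-def2-SVP (with p functions on hydrogen) in a conductor-like polarizable continuum model of acetonitrile. Moving the harmonic treatment to the other standard state gives a 23.4 kcal/mol barrier in free energy (harmonic, 1 M) above the reactant at its lowest located minimum at ωB97M-V/def2-TZVP//B3LYP-D3(BJ)/ma-def2-SVP (with p functions on hydrogen) in a conductor-like polarizable continuum model of acetonitrile. With the Grimme low modes, that standard state gives a 23.3 kcal/mol barrier in free energy (low modes after Grimme, 1 M) above the reactant at its lowest located minimum at ωB97M-V/def2-TZVP//B3LYP-D3(BJ)/ma-def2-SVP (with p functions on hydrogen) in a conductor-like polarizable continuum model of acetonitrile.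

Now hold the geometries and swap the method. Keeping the structures of the saddle point and of the minima on both sides as B3LYP-D3(BJ)/ma-def2-SVP (with p functions on hydrogen) gave them, the barrier in electronic energy above the reactant at its lowest located minimum in a conductor-like polarizable continuum model of acetonitrile is 20.3 kcal/mol at B3LYP-D3(BJ)/ma-def2-SVP (with p functions on hydrogen), 17.2 kcal/mol at B3LYP-D3(BJ)/def2-TZVP, 27.0 kcal/mol at M06-2X/def2-TZVP and 26.4 kcal/mol at ωB97M-V/def2-TZVP.

Last question: where does the step lead? The path ends on a reaction energy of -28.1 kcal/mol in electronic energy between the minima at the two ends of the path at ωB97M-V/def2-TZVP//B3LYP-D3(BJ)/ma-def2-SVP (with p functions on hydrogen) in a conductor-like polarizable continuum model of acetonitrile. The optimising method gives a reaction energy of -26.1 kcal/mol in electronic energy between the minima at the two ends of the path at B3LYP-D3(BJ)/ma-def2-SVP (with p functions on hydrogen) in a conductor-like polarizable continuum model of acetonitrile. The products apart give a reaction energy of -25.5 kcal/mol in electronic energy between the separate, relaxed molecules of the two sides at ωB97M-V/def2-TZVP//B3LYP-D3(BJ)/ma-def2-SVP (with p functions on hydrogen) in a conductor-like polarizable continuum model of acetonitrile. The blind forecast of -40.0 kcal/mol for the reaction energy in electronic energy between the separate, relaxed molecules of the two sides at ωB97M-V/def2-TZVP//B3LYP-D3(BJ)/ma-def2-SVP (with p functions on hydrogen) in a conductor-like polarizable continuum model of acetonitrile lies 14.5 kcal/mol under the calculated value.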